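`[CH:5]#[N+:8][NH-:2].CC(C)(C)O[C:6](C)=[CH2:1]`

How high is the barrier for this step, and how far does the number differ from one level of theory to the next?

The ring of atoms in which the bonds change has five members at the saddle point, C5, N8, N2, C6 and C1, and this is the step: `[CH:5]#[N+:8][NH-:2].CC(C)(C)O[C:6](C)=[CH2:1]>>CC(C)(C)O[C@@:6]1(C)[NH:2][N:8]=[CH:5][CH2:1]1`. As drawn, from left to right, this step is a 1,3-dipolar cycloaddition of a nitrile imine to an alkene.

Read the left side atom by atom. C5 carries one hydrogen and a triple bond to N8, which holds a formal positive charge. N8 is joined to N2, which carries one hydrogen and a formal negative charge. In the other molecule, C1 is the methylene end of a double bond, and C6, at its other end, carries a methyl group and the oxygen of a tert-butyl ether. Two bonds form, C5-C1 and N2-C6, so a ring closes. C1-C6 drops to a single bond, and C5-N8, triple on the left, stands double on the right.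

The saddle point and the minima on both sides were optimised at B3LYP-D3(BJ)/def2-SVP; every other level here is a single point on those geometries. That leaves three questions. How high does the saddle point stand at the level of the optimisation? What do the single points give for that saddle point? And how far does each of them lie from the number we began with?

Unless something else is named, barriers are counted from the separated molecules and given in electronic energy, in the gas phase, at B3LYP-D3(BJ)/def2-SVP. For the climb to the saddle point, the calculation finds a barrier that comes to 4.5 kcal/mol in electronic energy above the separated molecules at B3LYP-D3(BJ)/def2-SVP in the gas phase.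

Now the single points, one level after another. The first single point yields a barrier that comes to 6.6 kcal/mol in electronic energy above the separated molecules at PBE0-D3(BJ)/def2-TZVP//B3LYP-D3(BJ)/def2-SVP in the gas phase. The second single point brings a barrier that comes to 10.0 kcal/mol in electronic energy above the separated molecules at ωB97X-D/def2-TZVP//B3LYP-D3(BJ)/def2-SVP in the gas phase.

What separates the two sides of the step? The optimised structures come with a -62.0 kcal/mol reaction energy in electronic energy between the separate, relaxed molecules of the two sides at B3LYP-D3(BJ)/def2-SVP in the gas phase. The first single point yields a -65.3 kcal/mol reaction energy in electronic energy between the separate, relaxed molecules of the two sides at PBE0-D3(BJ)/def2-TZVP//B3LYP-D3(BJ)/def2-SVP in the gas phase. The second single point brings a -64.1 kcal/mol reaction energy in electronic energy between the separate, relaxed molecules of the two sides at ωB97X-D/def2-TZVP//B3LYP-D3(BJ)/def2-SVP in the gas phase.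

That leaves the last question, the distance of each barrier from the level of the optimisation. For the first single point, from B3LYP-D3(BJ)/def2-SVP to PBE0-D3(BJ)/def2-TZVP//B3LYP-D3(BJ)/def2-SVP the barrier, counted from the separated molecules, rises by 2.1 kcal/mol; both barriers are in electronic energy in the gas phase. For the second single point, from B3LYP-D3(BJ)/def2-SVP to ωB97X-D/def2-TZVP//B3LYP-D3(BJ)/def2-SVP the barrier, counted from the separated molecules, rises by 5.5 kcal/mol; both barriers are in electronic energy in the gas phase.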